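`[H]/N=[CH:4]\[CH2:1][CH:3]=O`

C3-H4 to make, C4-H4 and C1-C3 to break: read these bonds off the drawing, `[H]/N=[CH:4]\[CH2:1][CH:3]=O>>N=[C:4]=[CH2:1].O=[CH2:3]`. A carbon-hydrogen bond forms, a carbon-carbon bond breaks, a carbon-hydrogen bond breaks and a carbon-carbon single bond becomes a double bond: this step and the other members of its class, steps that start from one molecule, taken from two public data sets and computed anew, share this pattern of bonds. Membership goes by the changing bonds and by which of them share an atom, not by what else the molecule bears; the largest member has 10 non-hydrogen atoms. What is the molecule you start from? It is an open chain of three carbons, with an imine at one end and an aldehyde at the other. C4 is the imine carbon: it carries a double bond to nitrogen, the hydrogen H4 and a single bond to C1. The nitrogen bears one hydrogen of its own. C1 is a methylene group between the two ends, with two hydrogens and single bonds to C4 and C3. C3 is the aldehyde carbon: it carries a double bond to oxygen, one hydrogen and its single bond to C1. Where does H4 end up? On C3. At the saddle point the reacting atoms C1, C3, H4 and C4 form a ring of four atoms. What comes out? Two molecules. One is a ketenimine: C1-C4 rises to a double bond, and C4 now bears no hydrogen. The other is formaldehyde: C3 holds the new C3-H4 bond, two hydrogens in all, beside its oxygen. Both barriers count from the minimum at the reactant end of the path, at B3LYP-D3(BJ)/def2-SVP in the gas phase, with geometries and harmonic frequencies of that level; in this class one molecule passes through the saddle point. At absolute zero the vibrations still hold energy, the zero-point energy; its change up to the saddle point corrects the electronic barrier. The electronic barrier of this step, 78.7 kcal/mol, becomes 74.1 kcal/mol with zero-point energy: the correction amounts to -4.6 kcal/mol. In the 270 steps counted for this class the median correction is -3.7 kcal/mol, four in five from -5.7 kcal/mol to -2.9 kcal/mol; this step's correction lies inside that range. For a further step of the class: its electronic barrier less 3.7 kcal/mol, margin 2.0 kcal/mol: enough in at least four of five counted steps. On this step the rule predicts 75.0 kcal/mol, the calculation finds 74.1 kcal/mol, 0.9 kcal/mol away, inside the margin.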